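The ring of atoms in which the bonds change is where we begin, and the step as drawn goes on the board straight away: `Cl[C:2]([CH:4]=[CH2:5])=[CH2:6].CC/[CH:8]=[N:7]/C>>CC[C@@H:8]1[CH2:6][C:2](Cl)=[CH:4][CH2:5][N:7]1C`. Let us walk round that ring. At the saddle point the reacting atoms form a ring of six: C2, C4, C5, N7, C8 and C6, and the transition state is endo.

On the left we have two molecules. C2 carries the chlorine; it is double-bonded to C6 and single-bonded to C4, and C4 is double-bonded to C5. In the other molecule C8 carries the ethyl group, N7 carries the methyl group, and a double bond joins the two. On the right, C6-C8 forms and C5-N7 forms. C8-N7 drops to a single bond, C6-C2 drops to a single bond, C4-C5 drops to a single bond, and C2-C4 rises to a double bond. The product is a ring of six atoms with the chlorine still on C2.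

The step drawn here, read from left to right, is a hetero-Diels-Alder reaction of a diene with a heterodienophile.

The saddle point and the minima on both sides are optimised at B3LYP-D3(BJ)/def2-SVP, and each other level on our board is a single point on those geometries. Our questions are plain. How high does the barrier stand at each level? How far apart do the numbers lie for this one saddle point? And what does each level say of the reaction energy?

To fix our terms: unless something else is named, an energy here is an electronic energy at B3LYP-D3(BJ)/def2-SVP in the gas phase and a barrier is counted from the separated molecules. For the geometry's own level, the calculation gives a barrier of 19.5 kcal/mol above the separated molecules, in electronic energy at B3LYP-D3(BJ)/def2-SVP in the gas phase.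

Now we keep the structures and take the other levels in turn. The first column on our board holds a barrier of 29.5 kcal/mol above the separated molecules, in electronic energy at B3LYP/6-31G(d)//B3LYP-D3(BJ)/def2-SVP in the gas phase. Beside it we write a barrier of 30.0 kcal/mol above the separated molecules, in electronic energy at B3LYP/def2-SVP//B3LYP-D3(BJ)/def2-SVP in the gas phase. The next pair of columns opens with a barrier of 21.2 kcal/mol above the separated molecules, in electronic energy at M06-2X/6-31G(d)//B3LYP-D3(BJ)/def2-SVP in the gas phase. Its partner holds a barrier of 24.6 kcal/mol above the separated molecules, in electronic energy at M06-2X/def2-TZVP//B3LYP-D3(BJ)/def2-SVP in the gas phase. The last column carries a barrier of 17.6 kcal/mol above the separated molecules, in electronic energy at PBE0-D3(BJ)/def2-SVP//B3LYP-D3(BJ)/def2-SVP in the gas phase.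

Now the product side of the step. We start again from the geometry's own level, which has a reaction energy of -33.6 kcal/mol between the separate, relaxed molecules of the two sides, in electronic energy at B3LYP-D3(BJ)/def2-SVP in the gas phase. The first column holds a reaction energy of -23.8 kcal/mol between the separate, relaxed molecules of the two sides, in electronic energy at B3LYP/6-31G(d)//B3LYP-D3(BJ)/def2-SVP in the gas phase. Beside it stands a reaction energy of -24.2 kcal/mol between the separate, relaxed molecules of the two sides, in electronic energy at B3LYP/def2-SVP//B3LYP-D3(BJ)/def2-SVP in the gas phase. The next pair opens with a reaction energy of -39.3 kcal/mol between the separate, relaxed molecules of the two sides, in electronic energy at M06-2X/6-31G(d)//B3LYP-D3(BJ)/def2-SVP in the gas phase. Its partner holds a reaction energy of -32.9 kcal/mol between the separate, relaxed molecules of the two sides, in electronic energy at M06-2X/def2-TZVP//B3LYP-D3(BJ)/def2-SVP in the gas phase. The last column carries a reaction energy of -43.3 kcal/mol between the separate, relaxed molecules of the two sides, in electronic energy at PBE0-D3(BJ)/def2-SVP//B3LYP-D3(BJ)/def2-SVP in the gas phase.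

We return to the barrier and go through the same columns once more, each against the geometry's own level. In the first column, set against B3LYP-D3(BJ)/def2-SVP, B3LYP/6-31G(d)//B3LYP-D3(BJ)/def2-SVP raises the barrier, counted from the separated molecules, by 10.0 kcal/mol; both barriers are in electronic energy in the gas phase. Beside it, set against B3LYP-D3(BJ)/def2-SVP, B3LYP/def2-SVP//B3LYP-D3(BJ)/def2-SVP raises the barrier, counted from the separated molecules, by 10.5 kcal/mol; both barriers are in electronic energy in the gas phase. In the next pair, set against B3LYP-D3(BJ)/def2-SVP, M06-2X/6-31G(d)//B3LYP-D3(BJ)/def2-SVP raises the barrier, counted from the separated molecules, by 1.7 kcal/mol; both barriers are in electronic energy in the gas phase. For its partner, set against B3LYP-D3(BJ)/def2-SVP, M06-2X/def2-TZVP//B3LYP-D3(BJ)/def2-SVP raises the barrier, counted from the separated molecules, by 5.1 kcal/mol; both barriers are in electronic energy in the gas phase. And in the last column, set against B3LYP-D3(BJ)/def2-SVP, PBE0-D3(BJ)/def2-SVP//B3LYP-D3(BJ)/def2-SVP lowers the barrier, counted from the separated molecules, by 1.9 kcal/mol; both barriers are in electronic energy in the gas phase.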